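Notes to self, reading off the drawing first. The partners are the azomethine ylide `C/[N+:7]([CH2-:8])=[CH:4]\C` and the alkyne `C[C:5]#[C:3]c1ccoc1`. In the ylide, N7 carries a methyl group and sits between the two reacting ends: C8 is a bare methylene end, and C4 bears one methyl group and one hydrogen. In the alkyne, the triple bond C5-C3 has a methyl group on C5 and a furan ring on C3. Neither partner is symmetrical, and that opens a fork with two ways of joining the ends.

Path 1 is drawn as `C/[N+:7]([CH2-:8])=[CH:4]\C.C[C:5]#[C:3]c1ccoc1>>C[N:7]1[CH2:8][C:3](c2ccoc2)=[C:5](C)[C@@H:4]1C`: C4-C5 forms and C8-C3 forms, giving `CC1=C(c2ccoc2)CN(C)[C@H]1C`. Path 2 is drawn as `C/[N+:7]([CH2-:8])=[CH:4]\C.C[C:5]#[C:3]c1ccoc1>>C[N:7]1[CH2:8][C:5](C)=[C:3](c2ccoc2)[C@H:4]1C`: C4-C3 forms and C8-C5 forms, giving `C[C:5]1=[C:3](c2ccoc2)[C@@H:4](C)[N:7](C)[CH2:8]1`. Each way, two bonds form and a ring of five atoms closes, with N7, C8, C3, C5 and C4 in turn round the ring on path 1, and N7, C8, C5, C3 and C4 on path 2. C4-N7 drops to a single bond on either path, and the triple bond of the alkyne stands as a double bond in the ring. The furan-bearing C3 sits next to C8 in the product of path 1 and next to C4 in the product of path 2.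

From the structures alone, the question would be one of orbital coefficients at the ends of each partner. The forecaster reasoned that the methyl group on C4 would polarise the highest occupied orbital of the ylide toward C4, which is probably mistaken, as a donor methyl group usually leaves the larger coefficient on the far end, here C8. It reasoned that the furan ring would draw coefficient away from C3 in the lowest unoccupied orbital of the alkyne and leave the larger coefficient on C5. On the forecaster's premises, matching large with large should then join C4 to C5 and C8 to C3. The forecaster argued that path 2 would force the methyl-bearing C4 against the furan-bearing C3. The forecaster expected that the two barriers would lie close together and that path 1 would be lower by a small margin.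

What follows is electronic energy at ωB97M-V/def2-TZVP on geometries from B3LYP-D3(BJ)/def2-SVP in the gas phase, with each barrier counted from the separated molecules, wherever nothing else is named. On the ordering of the two paths, the blind forecast that path 1 would have the lower barrier does not hold: the barrier in electronic energy above the separated molecules at ωB97M-V/def2-TZVP//B3LYP-D3(BJ)/def2-SVP in the gas phase on path 1, 0.6 kcal/mol, is higher than that on path 2, -0.9 kcal/mol. The blind forecast of 1.5 kcal/mol for the gap by which path 1 would lie below the other, both barriers taken in electronic energy above the separated molecules at ωB97M-V/def2-TZVP//B3LYP-D3(BJ)/def2-SVP in the gas phase, came out 3.0 kcal/mol too large.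

Now the saddle points, where the reacting atoms form a ring of five atoms on each path. The bond orders are of Wiberg's kind, in the IAO basis and the charges are IAO charges, at B3LYP-D3(BJ)/def2-SVP. The transition state is early in both paths. For the distances on path 1, C4-C5 at the transition state of path 1, 2.52 Å, is shorter than C8-C3, 2.57 Å. At the transition state of path 1, C4-C5 and C8-C3 are about equally far along. Turning to path 2, C4-C3 at the transition state of path 2, 2.67 Å, is longer than C8-C5, 2.42 Å.

Back to the energies with both saddle points in view: the barrier in electronic energy above the separated molecules at ωB97M-V/def2-TZVP//B3LYP-D3(BJ)/def2-SVP in the gas phase of path 2 lies 1.5 kcal/mol below that of path 1. Path 2 is favoured over path 1, of the paths computed.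

What differs between the two saddle points? Take the charges, one end at a time. At the methyl-bearing end of the ylide, the charge on C4 at the transition state of path 1, -0.15 e, is more negative than that at the transition state of path 2, -0.12 e. At the methylene end, path 1 has C8 with a charge of -0.31 e at the transition state of path 1, and path 2 has C8 with a charge of -0.33 e at the transition state of path 2. For the alkyne carbons, path 1 shows C5 with a charge of -0.07 e at the transition state of path 1 and C3 with a charge of -0.10 e. Path 2 shows C5 with a charge of -0.05 e at the transition state of path 2 and C3 with a charge of -0.12 e.

The two products carry the same groups on the same ring and differ in where the furan ring and the methyl group stand on the ring double bond. The reaction energy in electronic energy between the separate, relaxed molecules of the two sides at ωB97M-V/def2-TZVP//B3LYP-D3(BJ)/def2-SVP in the gas phase on path 1, -90.3 kcal/mol, and that on path 2, -90.4 kcal/mol, are about the same.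

One last entry for later comparison: the barrier in electronic energy above the separated molecules at B3LYP-D3(BJ)/def2-SVP in the gas phase on path 2, -3.9 kcal/mol, is lower than that on path 1, -1.7 kcal/mol.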